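Your question: what do `NC=O` and `[H]/N=C/C=C=C` become over these two computed steps, and how high do the saddle points stand?

Begin with the two starting molecules as drawn. With labels the amide is `O=[CH:7][NH2:9]`. Its carbonyl carbon C7 is doubly bonded to oxygen and singly bonded to a hydrogen, H7, and to the amino nitrogen N9. N9 carries two hydrogens, H9 among them. The partner is `[H]/[N:1]=[CH:8]/[CH:3]=[C:6]=C`, an open chain of one nitrogen and four carbons. Read it from the nitrogen: N1 bears one hydrogen and is doubly bonded to C8; C8 is singly bonded to C3; C3 is doubly bonded to C6; and C6 is doubly bonded to a terminal methylene carbon as well. C6 is the middle atom of an allene unit.

What does the opening step change? In step 1 C7-C6 and N1-H7 form and C7-H7 breaks. Set the two sides next to each other: in the reactants H7 is on C7, in the product it is on N1, and C7 has a new bond to C6. The six atoms N1, C8, C3, C6, C7 and H7 make up the ring of reacting atoms at the saddle point. The chain bonds that lie inside this ring change as drawn too: N1-C8 drops to a single bond, C3-C8 rises to a double bond, and C6-C3 drops to a single bond.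

How far has each of these bonds come at the saddle point? A word on the measures: bond orders are Wiberg bond orders in the IAO basis and charges are IAO charges, at B3LYP-D3(BJ)/def2-SVP on the data set's geometries. The geometry there has lengths of 2.42 Å for C7-C6 and 1.24 Å for N1-H7 and 1.46 Å for C7-H7 at the saddle point of step 1. For the bonds that form or break the calculation finds a bond order of 0.22 for C7-C6, a bond order of 0.51 for N1-H7 and a bond order of 0.37 for C7-H7. The chain bonds inside the ring come out with a bond order of 1.50 for N1-C8, a bond order of 1.33 for C3-C8 and a bond order of 1.51 for C6-C3.

The product of this step is one molecule, `C=C(/C=C\N)C(N)=O`, with labels `C=[C:6]([C:7](=O)[NH2:9])/[CH:3]=[CH:8]\[NH2:1]`. Read off it what has changed. C6 is bonded to C7 of the amide group, and it keeps its double bond to the terminal methylene carbon. C3 and C8 share a double bond. N1 is an amino nitrogen with two hydrogens, the former H7 among them. C7 has no hydrogen; its neighbours are oxygen, N9 and C6. The molecule as drawn is an open chain with one branch.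

An atom keeps its label through the whole chain. Among like atoms of a molecule, which one carries a label on is our convention, no finding.

Now the second step. Look at N9 and C8 in that drawing: N9 holds H9, and C8 holds one hydrogen, the amino nitrogen N1 and the double bond to C3. In step 2 C8-H9 forms and N9-H9 and C7-C6 break. In the reactant H9 is on N9; in the products it is on C8, and C7 and C6 sit in two different molecules. The ring of reacting atoms at the saddle point counts six atoms: C8, C3, C6, C7, N9 and H9. As drawn, C7-N9 rises to a double bond, C6-C3 rises to a double bond, and C3-C8 drops to a single bond.

And how far have these bonds come at the second saddle point? The optimised structure shows lengths of 1.25 Å for C8-H9 and 1.55 Å for N9-H9 and 2.04 Å for C7-C6 at the saddle point of step 2. The bonds that form or break have a bond order of 0.56 for C8-H9, a bond order of 0.27 for N9-H9 and a bond order of 0.41 for C7-C6. The three that change their order alone have a bond order of 1.66 for C7-N9, a bond order of 1.44 for C6-C3 and a bond order of 1.22 for C3-C8.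

The products are `N=C=O` and `C=C=CCN`, with labels `O=[C:7]=[NH:9]` and `C=[C:6]=[CH:3][CH2:8][NH2:1]`. In the former C7 is doubly bonded to oxygen on one side and to N9 on the other, and N9 keeps one hydrogen. In the latter C6 is the middle atom of an allene unit, doubly bonded to C3 and to the methylene carbon. C8 is a saturated carbon there, with two hydrogens, the former H9 among them, and the amino group of N1.

From the first structure to the last, by the labels: N1-H7 and C8-H9 are there at the end and were not at the start; C7-H7 and N9-H9 were there at the start and are not at the end; C7-C6 forms and breaks again on the way.

That is what the drawings and the two saddle points tell. What remains is your question about the heights.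

At B3LYP-D3/TZVP in the gas phase, all energies are electronic energies, without zero-point or thermal corrections; a barrier counts from the side before its step, each molecule optimised on its own. The RGD1 data set reports no path followed from any of these saddle points at a DFT level: it tied each to its reaction by a trained classifier; the energies, at B3LYP-D3/TZVP, are the set's; the bond orders and charges, at B3LYP-D3(BJ)/def2-SVP on its geometries, are ours. We have joined these steps, which the data set holds as separate entries: one entry's product is the next entry's reactant, and its energies in the two entries agree within 0.05 kcal/mol. The numbers do not say that a molecule would take this road. Step by step, in kcal/mol from the starting molecules, a minus sign for below: barrier 32.1, saddle point 32.1, product -39.2; barrier 74.5, saddle point 35.3, products -2.2.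

Take the second saddle point to see how a height is made: the product of step 1 lies 39.2 kcal/mol below the starting molecules; step 2's barrier is 74.5 kcal/mol; so its saddle point lies 35.3 kcal/mol above the starting molecules. On the top of this road: the highest point of this chain is the saddle point of step 2, 35.3 kcal/mol above the starting molecules. The largest rise from a point of this chain to a later saddle point is 74.5 kcal/mol, from the product of step 1 to the saddle point of step 2. On the last side: this chain ends 2.2 kcal/mol below the starting molecules. The amide in the middle has two ways out: from the product of step 1 the way back is lower than the way on: 71.3 kcal/mol back over step 1's saddle point, 74.5 kcal/mol on over step 2's. Step 2 has the largest barrier, 74.5 kcal/mol, which is also the largest rise to any later saddle point: judged by electronic energy, it is the slowest step of this chain.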